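`CC(=O)/[CH:4]=[N+:9](/C)[O-:5].CC(C)[C:3]#[CH:6]`

On the board, an acetyl group sits on C4 and an isopropyl group sits on C3: `CC(=O)/[CH:4]=[N+:9](/C)[O-:5].CC(C)[C:3]#[CH:6]>>CC(=O)[C@@H:4]1[N:9](C)[O:5][CH:6]=[C:3]1C(C)C`. In the left molecule, C4 also carries one hydrogen and is double-bonded to N9. N9 carries a methyl group and O5, with a positive formal charge on N9 and a negative one on O5. In the other molecule, C3 is triple-bonded to C6, and C6 is a terminal carbon with one hydrogen. As drawn, from left to right, this step is a 1,3-dipolar cycloaddition of a nitrone to an alkyne. Two bonds form, C4-C3 and O5-C6. C4-N9 drops to a single bond, and C3-C6 is drawn triple on the left and double on the right. The product as drawn holds a five-membered ring, with the acetyl group on one ring carbon and the isopropyl group on its neighbour.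

What should this step cost us? The forecaster reasoned that the acetyl group would pull electron density from C4. It reasoned that this should help C4 engage the internal alkyne carbon. The forecaster thought a lone alkyl group would activate the alkyne only weakly. It expected the bond between the acetyl-bearing C4 and the isopropyl-bearing C3 to push the barrier up a little. For the overall energy, the forecaster reasoned that an alkyne pi bond and a charge-separated nitrone would give way to two sigma bonds and a ring alkene. It expected a strongly downhill step, and it judged that the lost conjugation of the acetyl group would cost only a little.

Let us fix our ground rules: the level is ωB97M-V/def2-TZVP//B3LYP-D3(BJ)/def2-SVP in the gas phase, the energies are given in electronic energy and a barrier is counted from the separated molecules, unless something else is named. For the climb to the saddle point, the calculation finds a barrier that comes to 12.3 kcal/mol above the separated molecules, in electronic energy at ωB97M-V/def2-TZVP//B3LYP-D3(BJ)/def2-SVP in the gas phase. The blind forecast of 19.0 kcal/mol for the barrier in electronic energy above the separated molecules at ωB97M-V/def2-TZVP//B3LYP-D3(BJ)/def2-SVP in the gas phase turned out 6.7 kcal/mol too high.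

Where do we put the zero? The path offers a second candidate, and with it we have a barrier that comes to 18.6 kcal/mol above the complex of the two partners, in electronic energy at ωB97M-V/def2-TZVP//B3LYP-D3(BJ)/def2-SVP in the gas phase. Now the gap between the two zeros: counted from the complex of the two partners the barrier in electronic energy at B3LYP-D3(BJ)/def2-SVP in the gas phase is 8.1 kcal/mol higher than counted from the separated molecules. Keep basis-set superposition in mind: with a double-zeta basis, partners that sit close use each other's basis functions, so the complex and the saddle point both come out a few kcal/mol too low relative to the separated molecules.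

Then we keep the structures and change the method. One set of structures, the saddle point and the minima on both sides as optimised at B3LYP-D3(BJ)/def2-SVP, gives a barrier in electronic energy above the separated molecules in the gas phase of 8.0 kcal/mol at B3LYP-D3(BJ)/def2-SVP, 16.3 kcal/mol at B3LYP/6-31G(d), 9.3 kcal/mol at M06-2X/6-31G(d), 10.9 kcal/mol at PBE0-D3(BJ)/def2-TZVP and 12.3 kcal/mol at ωB97M-V/def2-TZVP. We can read across that row against its first entry. With B3LYP-D3(BJ)/def2-SVP as the reference, B3LYP/6-31G(d)//B3LYP-D3(BJ)/def2-SVP gives a barrier, counted from the separated molecules, that is 8.3 kcal/mol higher, in electronic energy in the gas phase. Next along, with B3LYP-D3(BJ)/def2-SVP as the reference, M06-2X/6-31G(d)//B3LYP-D3(BJ)/def2-SVP gives a barrier, counted from the separated molecules, that is 1.3 kcal/mol higher, in electronic energy in the gas phase. And at the end of our comparison, with B3LYP-D3(BJ)/def2-SVP as the reference, PBE0-D3(BJ)/def2-TZVP//B3LYP-D3(BJ)/def2-SVP gives a barrier, counted from the separated molecules, that is 2.9 kcal/mol higher, in electronic energy in the gas phase.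

Where does the step lead? The step has a reaction energy of -42.9 kcal/mol between the minima at the two ends of the path, in electronic energy at ωB97M-V/def2-TZVP//B3LYP-D3(BJ)/def2-SVP in the gas phase. The same path has a reaction energy of -39.1 kcal/mol between the minima at the two ends of the path, in electronic energy at B3LYP-D3(BJ)/def2-SVP in the gas phase. The step also has a reaction energy of -49.2 kcal/mol between the separate, relaxed molecules of the two sides, in electronic energy at ωB97M-V/def2-TZVP//B3LYP-D3(BJ)/def2-SVP in the gas phase. The blind forecast of -42.0 kcal/mol for the reaction energy in electronic energy between the separate, relaxed molecules of the two sides at ωB97M-V/def2-TZVP//B3LYP-D3(BJ)/def2-SVP in the gas phase turned out 7.2 kcal/mol too high.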